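Start with a ring of six atoms, the one in which the bonds change, and find it in the drawing: `c1coc(/[CH:3]=[CH:5]/[CH:8]=[CH2:2])c1.FC(F)[CH:6]=[O:7]>>FC(F)[C@@H:6]1[CH2:2][CH:8]=[CH:5][C@H:3](c2ccco2)[O:7]1`. Can you walk round it? C2, C8, C5 and C3 are the four-carbon chain of `C=C/C=C/c1ccco1`, while C6 and O7 are the carbon and oxygen of the aldehyde group in `O=CC(F)F`. The step drawn here, read from left to right, is a hetero-Diels-Alder reaction of a diene with a heterodienophile.

What must change? C2-C6 forms and C3-O7 forms, and these two new bonds close the ring. C8-C5 rises to a double bond. C2-C8 and C5-C3 drop to single bonds, and C6-O7 drops to a single bond. The product, `FC(F)[C@@H:6]1[CH2:2][CH:8]=[CH:5][C@H:3](c2ccco2)[O:7]1`, has a six-membered ring in which O7 links C3, bearing the five-membered ring, to C6, bearing the difluoromethyl group. The transition state has the endo shape, with the difluoromethyl group as the reference group.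

So how high is the barrier, and what does that phrase mean for this one saddle point? Let us fix our terms. Here the level is ωB97M-V/def2-TZVP//B3LYP-D3(BJ)/def2-SVP in the gas phase, energies are told in electronic energy and a barrier is measured from the separated molecules, save where something else is named. On those terms, the calculation finds a barrier of 16.9 kcal/mol above the separated molecules, in electronic energy at ωB97M-V/def2-TZVP//B3LYP-D3(BJ)/def2-SVP in the gas phase.

Is that the only number you can quote for this saddle point? Keep the geometries and change the method alone. On the geometries optimised at B3LYP-D3(BJ)/def2-SVP, the saddle point's and those of the minima on both sides, the barrier in electronic energy above the separated molecules in the gas phase comes to 11.2 kcal/mol at B3LYP-D3(BJ)/def2-SVP, 13.8 kcal/mol at M06-2X/6-31G(d), 11.7 kcal/mol at PBE0-D3(BJ)/def2-TZVP, 14.4 kcal/mol at ωB97X-D/def2-SVP and 16.9 kcal/mol at ωB97M-V/def2-TZVP.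

How far does each method stand from the one that optimised the geometries? Going pair by pair, from B3LYP-D3(BJ)/def2-SVP to M06-2X/6-31G(d)//B3LYP-D3(BJ)/def2-SVP the barrier, counted from the separated molecules, rises by 2.6 kcal/mol; both barriers are in electronic energy in the gas phase. Next, from B3LYP-D3(BJ)/def2-SVP to PBE0-D3(BJ)/def2-TZVP//B3LYP-D3(BJ)/def2-SVP the barrier, counted from the separated molecules, moves by 0.5 kcal/mol: the two values count as about the same; both barriers are in electronic energy in the gas phase. Finally, from B3LYP-D3(BJ)/def2-SVP to ωB97X-D/def2-SVP//B3LYP-D3(BJ)/def2-SVP the barrier, counted from the separated molecules, rises by 3.2 kcal/mol; both barriers are in electronic energy in the gas phase.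

And where does the step lead, once the ring has closed? The step shows a reaction energy that comes to -21.6 kcal/mol between the minima at the two ends of the path, in electronic energy at B3LYP-D3(BJ)/def2-SVP in the gas phase. The path has a reaction energy that comes to -25.1 kcal/mol between the minima at the two ends of the path, in electronic energy at ωB97M-V/def2-TZVP//B3LYP-D3(BJ)/def2-SVP in the gas phase.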